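Methyl member: `C/[CH:9]=[S+:5]/[O-:1].C[C:4]#[C:2]Br>>C[C@H:9]1[S:5][O:1][C:2](Br)=[C:4]1C`. Isopropyl member: `CC(C)/[CH:9]=[S+:5]/[O-:1].C[C:4]#[C:2]Br>>CC(C)[C@@H:9]1[S:5][O:1][C:2](Br)=[C:4]1C`. Taken from left to right as drawn, the one reaction is a 1,3-dipolar cycloaddition of a sulfine (a thiocarbonyl oxide) to an alkyne and so is the other.

The methyl member and the isopropyl member share one left-hand partner, an alkyne whose triple bond C4-C2 bears bromine on C2 and a methyl group on C4. The other left-hand partner in each member is a sulfine with the atom chain C9, S5, O1: C9 is double-bonded to S5, S5 carries a formal positive charge and O1 a formal negative charge. The right-hand side of each member is one neutral molecule, with a five-membered ring made up of C9, S5, O1, C2 and C4. Two bonds form between the partners: C9-C4 and O1-C2. C9-S5 drops to a single bond. C4-C2 is a double bond in the ring, and the formal charges on S5 and O1 are gone. The one group that is changed sits on C9: a methyl group in the methyl member, and in the isopropyl member an isopropyl group, joined through its central carbon. On both sides of each reaction this group is bonded directly to C9, an atom whose bonds change. On the right-hand side C9 is a ring atom between S5 and C4.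

Only the level changes; the reaction energies stay electronic and in the gas phase; two reaction energies within 1.0 kcal/mol of each other are too close to call; otherwise the more negative one is named as the lower; both reaction energies are defined alike: the difference between the separate, relaxed molecules of the two sides, with the left-hand side subtracted; reactants and products keep the structures optimised at B3LYP-D3(BJ)/def2-SVP, at whichever level their energy is computed. Taken at B3LYP/def2-SVP, the reaction energy is -57.9 kcal/mol in the methyl member's case and -57.8 kcal/mol in the isopropyl member's, 0.1 kcal/mol from each other: no lower member is named. At B3LYP-D3(BJ)/def2-SVP the reaction energy of the methyl member is -65.6 kcal/mol and that of the isopropyl member -67.7 kcal/mol; the isopropyl member's reaction energy is the lower of the two, by 2.1 kcal/mol. The isopropyl member's reaction energy less the methyl member's equals the energy of an exchange on paper, in which the isopropyl member's reaction runs forwards and the methyl member's backwards. Between B3LYP/def2-SVP and B3LYP-D3(BJ)/def2-SVP the shifts in reaction energy are -7.7 kcal/mol for the methyl member, -9.9 kcal/mol for the isopropyl member; that takes the difference from +0.1 kcal/mol to -2.1 kcal/mol: a change of 2.2 kcal/mol. The count for this class covers 566 pairs built from 461 reactions: this change of level shifts a reaction energy by 8.4 kcal/mol and the difference within a pair by 0.7 kcal/mol, median sizes; in eight pairs out of ten the difference changes by at most 1.3 kcal/mol; 429 pairs can be ranked at B3LYP/def2-SVP, and at B3LYP-D3(BJ)/def2-SVP the ranking is unchanged in 390, reversed in 1 and lost, as too close, in 38; this pair was itself counted. If the pair is a new one of this class, the difference at B3LYP/def2-SVP is kept as the estimate at B3LYP-D3(BJ)/def2-SVP, with 1.3 kcal/mol either way covering eight cases out of ten; in 390 of the 429 ranked pairs the lower member stays the same; for a single reaction energy the median shift is 8.4 kcal/mol, two times the difference's 0.7 kcal/mol or more; whether either level is right in itself, these counts do not say. This pair's own difference changes by 2.2 kcal/mol between the two settings, outside the rule's 1.3 kcal/mol; at B3LYP/def2-SVP no lower member can be named, while at B3LYP-D3(BJ)/def2-SVP the isopropyl member lies lower.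

How often such an estimate holds was counted on some computed cases of the class; for further cases it may hold less often.

The def2-SVP basis is too small for the bonds of oxidised sulfur. With the geometries unchanged, a better level, ωB97M-V/def2-TZVP, gives reaction energies of -54.3 kcal/mol for the methyl member and -55.9 kcal/mol for the isopropyl member.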